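We write the step on the board and begin with the groups around the reacting atoms: `C[C:5]([CH3:9])=[C:8](C)/[CH:4]=[N:6]/C(F)(F)F>>C[C:5](=[CH2:9])/[C:8](C)=[CH:4]\[NH:6]C(F)(F)F`. N6 carries the trifluoromethyl group and is double-bonded to C4, and C4 bears a single hydrogen. C4 is joined to C8, which carries a methyl group. C8 is double-bonded to C5. C5 bears two methyl groups, and one of them is the carbon C9, which holds H9.

Now we compare the two sides of the drawing. H9-N6 forms and H9-C9 breaks. Along the chain of C9, C5, C8, C4 and N6 the double bonds move over by one position. C9-C5 rises to a double bond, C5-C8 drops to a single bond, C8-C4 rises to a double bond, and C4-N6 drops to a single bond.

The step drawn here, read from left to right, is a [1,5] sigmatropic shift of hydrogen from a methyl group, cis to the imine carbon and facing the lone pair of nitrogen, to the nitrogen of a 1-azadiene, giving a dienamine.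

From these structures alone, what would we look for? The forecaster pictured one concerted event with one transition state and no intermediate. It reasoned that H9-C9 and H9-N6 would progress together since the hydrogen would move in one motion. The forecaster argued that the trifluoromethyl group would make the nitrogen lone pair a poor acceptor for the hydrogen, and it inferred a barrier raised by that deactivation. The forecaster expected the step to run uphill, and it concluded that the transition state would therefore be late.

Let us walk the path from the reactant end. Unless something else is named, barriers are counted from the minimum at the reactant end of the path and given in electronic energy, in the gas phase, at B3LYP-D3(BJ)/def2-SVP. The bond orders are of Wiberg's kind, in the IAO basis.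

Where does the transition state lie? The transition state comes at 46% of the stretch of the path in which the bonds change. We look there at the two bonds to H9: 46% into the stretch of the path in which the bonds change, the electronic energy at B3LYP-D3(BJ)/def2-SVP in the gas phase stands at 24.9 kcal/mol above the minimum at the reactant end of the path; H9-N6 is 1.33 Å long (bond order 0.43), H9-C9 is 1.39 Å long (0.44). The blind forecast that the transition state would be late does not hold: early or late is judged here by the bond orders: on average the two forming and breaking bonds have come 52% of their way at the transition state (early under 40%, late over 60%), which makes it central; the place on the way, in per cent of the stretch, is a second measure.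

Do the two bonds to H9 change together or one after the other? At the transition state, H9-C9 and H9-N6 are about equally far along. H9-C9 has made half of its change by 44% of the stretch of the path in which the bonds change, and H9-N6 has made half of its change by 47% of that stretch. The blind forecast that the two bonds would change together along the path is left without a verdict here.

How many stages does the path have? The forecast that the path would run in one stage holds: the path has a single stage.

How high is the saddle point? The climb comes out as a barrier of 28.7 kcal/mol at ωB97M-V/def2-TZVP//B3LYP-D3(BJ)/def2-SVP in the gas phase, in electronic energy, above the minimum at the reactant end of the path. Beside it stands a barrier of 24.9 kcal/mol at B3LYP-D3(BJ)/def2-SVP in the gas phase, in electronic energy, above the minimum at the reactant end of the path. The blind forecast of 33.0 kcal/mol for the barrier in electronic energy above the minimum at the reactant end of the path at B3LYP-D3(BJ)/def2-SVP in the gas phase came out 8.1 kcal/mol too high.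

Then we look again at H9-N6 and H9-C9: 74% into the stretch of the path in which the bonds change, the electronic energy at B3LYP-D3(BJ)/def2-SVP in the gas phase stands at 13.7 kcal/mol above the minimum at the reactant end of the path; H9-N6 is 1.04 Å long (bond order 0.77), H9-C9 is 1.76 Å long (0.10). From the point at 74% of that stretch the energy has 12.0 kcal/mol yet to fall to the minimum at the product end of the path. The calculation gives a 1.7 kcal/mol reaction energy at B3LYP-D3(BJ)/def2-SVP in the gas phase, in electronic energy, between the minima at the two ends of the path.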